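Take the bonds that have to be made and broken in `C[CH2:7][OH:8].CC(C)(OC(F)(F)F)[CH:9]=[O:5]>>C[CH:7]=[O:8].CC(C)(OC(F)(F)F)[CH2:9][OH:5]`: H7-C9 and H8-O5 form, H7-C7 and O8-H8 break. C7-O8 rises to a double bond, and C9-O5 drops to a single bond. On the left, the alcohol `C[CH2:7][OH:8]` holds H7 on C7, which also carries a methyl group, and H8 on O8. Its partner `CC(C)([CH:9]=[O:5])OC(F)(F)F` has its carbonyl group at C9 and O5, and C9 is bonded to a carbon bearing two methyl groups and an oxygen that carries the trifluoromethyl group. H7 moves from carbon to carbon, H8 from oxygen to oxygen. The step drawn here, read from left to right, is an uncatalysed transfer of two hydrogens from an alcohol to a carbonyl group.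

When I plan around a step like this, I want one thing from a calculation: how high is the saddle point? Behind that plain question stand others. High above what, the two molecules apart or the pair once they have met? And does the height stay put when the same structures get their energies from another method?

For the numbers, what follows is electronic energy at ωB97M-V/def2-TZVP on geometries from B3LYP-D3(BJ)/def2-SVP in the gas phase, with each barrier counted from the separated molecules, wherever nothing else is named. On that footing the calculation gives a barrier of 25.5 kcal/mol in electronic energy above the separated molecules at ωB97M-V/def2-TZVP//B3LYP-D3(BJ)/def2-SVP in the gas phase. Now let the two molecules meet and settle into a pair before the climb starts: the same saddle point then carries a barrier of 29.8 kcal/mol in electronic energy above the complex of the two partners at ωB97M-V/def2-TZVP//B3LYP-D3(BJ)/def2-SVP in the gas phase. How far apart do the two zeros lie? Counted from the complex of the two partners the barrier in electronic energy at B3LYP-D3(BJ)/def2-SVP in the gas phase is 8.4 kcal/mol higher than counted from the separated molecules. The depth of the complex is no sharp number here: in a double-zeta basis close partners borrow each other's basis functions, and that lowers both the complex and the transition state by a few kcal/mol against the separated molecules.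

Next I leave every structure alone and swap only the method behind the energy. Level after level on the same structures (the saddle point and the minima on both sides, from B3LYP-D3(BJ)/def2-SVP), the barrier in electronic energy above the separated molecules in the gas phase reads 16.5 kcal/mol at B3LYP-D3(BJ)/def2-SVP, 22.0 kcal/mol at B3LYP-D3(BJ)/def2-TZVP, 24.4 kcal/mol at ωB97X-D/6-311+G(d,p), 19.8 kcal/mol at ωB97X-D/def2-SVP and 25.5 kcal/mol at ωB97M-V/def2-TZVP. Each of these can be read against the opening value. On that reading, going from B3LYP-D3(BJ)/def2-SVP to ωB97X-D/def2-SVP//B3LYP-D3(BJ)/def2-SVP, in electronic energy in the gas phase, raises the barrier, counted from the separated molecules, by 3.3 kcal/mol. In the same way, going from B3LYP-D3(BJ)/def2-SVP to B3LYP-D3(BJ)/def2-TZVP//B3LYP-D3(BJ)/def2-SVP, in electronic energy in the gas phase, raises the barrier, counted from the separated molecules, by 5.5 kcal/mol. Likewise, going from B3LYP-D3(BJ)/def2-SVP to ωB97X-D/6-311+G(d,p)//B3LYP-D3(BJ)/def2-SVP, in electronic energy in the gas phase, raises the barrier, counted from the separated molecules, by 7.9 kcal/mol.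

That leaves the question of where the step leads. The step ends with a reaction energy that comes to -6.3 kcal/mol in electronic energy between the minima at the two ends of the path at B3LYP-D3(BJ)/def2-SVP in the gas phase. The same path ends with a reaction energy that comes to -6.3 kcal/mol in electronic energy between the minima at the two ends of the path at ωB97M-V/def2-TZVP//B3LYP-D3(BJ)/def2-SVP in the gas phase.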